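The forecaster saw the two drawn structures and the list of bonds that change, and it saw no number from the calculation: no energy, no distance, no bond order. The step as drawn is `CC(=O)N(C)c1cn[c:5]([N:3]=[N+:1]=[N-:4])[n:2]c1>>CC(=O)N(C)c1cn[c:5]2[n:3][n:1][n:4][n:2]2c1`.

Start with the left side. The azide hangs on C5 through N3. N1 is its middle nitrogen and N4 its end nitrogen. C5 stands in the six-membered ring between N2 and a second ring nitrogen, and the amide group sits on the carbon across the ring. On the right side, N4 is bonded to N2, and nothing is drawn as breaking. The product has a five-membered ring fused onto the six-membered ring.

The step drawn here, read from left to right, is an azide-tetrazole ring closure.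

The forecaster reasoned that N2 should act as the nucleophile, with its in-plane lone pair reaching for N4. It argued that an electron-poor ring should make N2 a reluctant nucleophile and should keep the barrier up. The forecaster assumed that turning the azide to face N2 would cost little. The forecaster judged that the amide group across the ring should leave the barrier roughly unchanged. The forecaster concluded with a single figure for the barrier.

The forecaster pictured the new N2-N4 bond at the transition state as substantially formed yet incomplete. The azide should by then be bent. The distance should lie well under the van der Waals contact and well above the final bond length. The forecaster guessed a single figure for that distance. The saddle point was expected to sit roughly midway along the path.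

Now to the calculation. It locates one saddle point between the two ends, with a single imaginary frequency of 306i cm-1. Along the path the bonds change in one stage.

Unless something else is named, an energy here is an enthalpy at ωB97M-V/def2-TZVP on geometries from B3LYP-D3(BJ)/def2-SVP in the gas phase, and a barrier is counted from the reactant at its lowest located minimum.

How high is the climb to that saddle point? The barrier in enthalpy above the reactant at its lowest located minimum in the gas phase, always with the saddle point and the minima on both sides as optimised at B3LYP-D3(BJ)/def2-SVP, comes to 23.5 kcal/mol at B3LYP-D3(BJ)/def2-SVP, 23.4 kcal/mol at B3LYP-D3(BJ)/def2-TZVP, 24.1 kcal/mol at M06-2X/6-31G(d), 24.9 kcal/mol at ωB97X-D/def2-SVP and 22.9 kcal/mol at ωB97M-V/def2-TZVP. The blind forecast of 22.0 kcal/mol for the barrier in enthalpy above the reactant at its lowest located minimum at ωB97M-V/def2-TZVP//B3LYP-D3(BJ)/def2-SVP in the gas phase was 0.9 kcal/mol too low, which counts as a hit.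

Anyone choosing a solvent asks next what the medium does to that climb. Going from the gas phase to a conductor-like polarizable continuum model of toluene at B3LYP-D3(BJ)/def2-SVP, in electronic energy, moves the barrier, counted from the reactant at its lowest located minimum, by 0.9 kcal/mol, which counts as about the same. The other model of the same solvent gives its own figure: going from the gas phase to the SMD (solvation model based on density) continuum model of toluene at B3LYP-D3(BJ)/def2-SVP, in electronic energy, lowers the barrier, counted from the reactant at its lowest located minimum, by 1.6 kcal/mol. For the second solvent, going from the gas phase to a conductor-like polarizable continuum model of acetonitrile at B3LYP-D3(BJ)/def2-SVP, in electronic energy, lowers the barrier, counted from the reactant at its lowest located minimum, by 1.8 kcal/mol. Its other model adds a further figure: going from the gas phase to the SMD (solvation model based on density) continuum model of acetonitrile at B3LYP-D3(BJ)/def2-SVP, in electronic energy, lowers the barrier, counted from the reactant at its lowest located minimum, by 2.8 kcal/mol.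

For the whole step the calculation has a reaction energy of 1.2 kcal/mol in enthalpy between the separate, relaxed molecules of the two sides at ωB97M-V/def2-TZVP//B3LYP-D3(BJ)/def2-SVP in the gas phase.

Now the saddle point itself, atom by atom. By bond order is meant the Wiberg bond order in the IAO basis, by charge the IAO charge, at B3LYP-D3(BJ)/def2-SVP.

The optimised structure has N2-N4 measuring 1.94 Å at the transition state. The forecast of 2.05 Å for N2-N4 was 0.11 Å too long, which counts as a hit. The finished ring has N2-N4 measuring 1.35 Å at the product end of the path.

Both joining atoms carry charge: the calculation places -0.32 e on N2 at the reactant end of the path, then -0.19 e on N2 at the transition state. The end of the azide carries -0.13 e on N4 at the reactant end of the path, then -0.06 e on N4 at the transition state.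

How far have the bonds come at that point? The saddle point has N2-N4 with a bond order of 0.47, C5-N3 with a bond order of 1.20 and N1-N4 with a bond order of 2.07. N2-N4 has covered 39% of the way to its product bond order. The blind forecast that the transition state would be central does not hold: the saddle point is early.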